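What happens when `C[CH:4]=[N+:9]=[N-:3]` adds across `[CH2:5]=[C:6](C)CC`: which ways can the ring close, and how high is each barrier?

Let us start from the bonds. Two bonds have to form: C4 must join one end of the double bond C5-C6, and N3 must join the other end. C5-C6 drops to a single bond, and C4-N9 drops to a single bond. Now look at the labels in `C[CH:4]=[N+:9]=[N-:3]` and `CC[C:6](C)=[CH2:5]`. C4 carries the methyl group, N9 is the middle nitrogen and N3 is the terminal one. C5 is the methylene end, and C6 carries a methyl and an ethyl group.

That gives two ways to pair the ends, and each pairing can end in two configurations, four paths in all. Path 2 forms C4-C5 and N3-C6 and ends at `CC[C@:6]1(C)[CH2:5][C@@H:4](C)[N:9]=[N:3]1`. Path 4 forms C4-C6 and N3-C5 and ends at `CC[C@:6]1(C)[CH2:5][N:3]=[N:9][C@@H:4]1C`. Path 3 forms the same two bonds as path 4 and ends at `CC[C@@:6]1(C)[CH2:5][N:3]=[N:9][C@@H:4]1C`, with the opposite configuration drawn at C6. Path 1 forms the same two bonds as path 2 and ends at `CC[C@:6]1(C)[CH2:5][C@H:4](C)[N:9]=[N:3]1`, with the opposite configuration drawn at C4. Each product has a ring of five atoms. On paths 2 and 1 the ring runs C6, N3, N9, C4, C5; on paths 4 and 3 it runs C6, C4, N9, N3, C5.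

Three things are open. How far have the new bonds come at each transition state? What barrier does each path have? Does anything at the transition states or in the products go along with those barriers?

On all four paths the reacting atoms form a ring of five atoms at the transition state. For what comes next, bond orders are Wiberg bond orders in the IAO basis and charges are IAO charges, at B3LYP-D3(BJ)/def2-SVP. Start with path 2: C4-C5 has made 34% of its change in bond order at the transition state of path 2, and N3-C6 has made 28% of its change in bond order. Path 4 is next: C4-C6 has made 35% of its change in bond order at the transition state of path 4, and N3-C5 has made 33% of its change in bond order. C4-C6 and N3-C5 are about equally far along at the transition state of path 4. Then path 3: C4-C6 has made 35% of its change in bond order at the transition state of path 3, and N3-C5 has made 33% of its change in bond order. At the transition state of path 3, C4-C6 and N3-C5 are about equally far along. For path 1, C4-C5 has made 34% of its change in bond order at the transition state of path 1, and N3-C6 has made 28% of its change in bond order. As for their position on the way from the molecules to the rings, the transition state is early in all four paths.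

Now to the barriers. Barriers are counted from the separated molecules; unless something else is named they are given in electronic energy, in the gas phase, at ωB97M-V/def2-TZVP//B3LYP-D3(BJ)/def2-SVP. In rising order of the barrier in electronic energy above the separated molecules at ωB97M-V/def2-TZVP//B3LYP-D3(BJ)/def2-SVP in the gas phase: path 1, 15.7 kcal/mol, and path 2, 15.7 kcal/mol, about the same; path 3, 18.3 kcal/mol, and path 4, 18.4 kcal/mol, about the same. Set paths 1 and 2 side by side: the barrier in electronic energy above the separated molecules at ωB97M-V/def2-TZVP//B3LYP-D3(BJ)/def2-SVP in the gas phase of path 2 and that of path 1 lie 0.0 kcal/mol apart, which counts as about the same. Path 1 and path 2 lie too close to name a winner. Turning to the other pairing of ends, the barrier in electronic energy above the separated molecules at ωB97M-V/def2-TZVP//B3LYP-D3(BJ)/def2-SVP in the gas phase of path 3 lies 2.6 kcal/mol above that of path 1, and the barrier in electronic energy above the separated molecules at ωB97M-V/def2-TZVP//B3LYP-D3(BJ)/def2-SVP in the gas phase of path 4 lies 2.7 kcal/mol above that of path 1. The optimised structures come with a second set of barriers. One of them is a barrier on path 2 of 12.0 kcal/mol in electronic energy above the separated molecules at B3LYP-D3(BJ)/def2-SVP in the gas phase, and another is a barrier on path 4 of 14.6 kcal/mol in electronic energy above the separated molecules at B3LYP-D3(BJ)/def2-SVP in the gas phase. Then come a barrier on path 3 of 14.6 kcal/mol in electronic energy above the separated molecules at B3LYP-D3(BJ)/def2-SVP in the gas phase and a barrier on path 1 of 12.0 kcal/mol in electronic energy above the separated molecules at B3LYP-D3(BJ)/def2-SVP in the gas phase.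

What sets the two pairings apart at their transition states? Begin with the carbons. The calculation has a charge of -0.12 e on C4 at the transition state of path 2, with a charge of -0.32 e on C5 and a charge of 0.01 e on C6. Beside them stand a charge of -0.13 e on C4 at the transition state of path 4, a charge of 0.01 e on C6 and a charge of -0.32 e on C5. The terminal nitrogen comes next. In rising order of the charge on N3 at the transition state: path 1, -0.13 e, and path 2, -0.13 e, about the same; path 3, -0.10 e, and path 4, -0.10 e, about the same. Does the charge on N3 at the transition state go along with the barrier?

Among the four paths, in every pair that differs in both, the lower barrier in electronic energy above the separated molecules at ωB97M-V/def2-TZVP//B3LYP-D3(BJ)/def2-SVP in the gas phase goes with the more negative charge on N3 at the transition state.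

Now the reaction energies. In rising order of the reaction energy in electronic energy between the separate, relaxed molecules of the two sides at ωB97M-V/def2-TZVP//B3LYP-D3(BJ)/def2-SVP in the gas phase: path 2, -43.0 kcal/mol, and path 1, -42.7 kcal/mol, about the same; path 3, -38.8 kcal/mol, and path 4, -38.1 kcal/mol, about the same. Does the reaction energy go along with the barrier here?

Among the four paths, in every pair that differs in both, the lower barrier in electronic energy above the separated molecules at ωB97M-V/def2-TZVP//B3LYP-D3(BJ)/def2-SVP in the gas phase goes with the lower reaction energy between the separate, relaxed molecules of the two sides.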